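`C[C@@H:4]1[CH:7]=[C:6](Cl)[CH2:8][C:9]1=[O:2]>>C/[CH:4]=[CH:7]/[C:6](Cl)=[CH2:8].[C-:9]#[O+:2]`

`C[C@H:4]1[CH:7]=[C:6](C=O)[CH2:8][C:9]1=[O:2]>>C/[CH:4]=[CH:7]/[C:6](C=O)=[CH2:8].[C-:9]#[O+:2]`

As drawn, from left to right, either reaction is a cheletropic loss of carbon monoxide from a cyclic ketone to a diene.

Both reactants share one skeleton: a five-membered ring of C4, C7, C6, C8 and C9, in which C9 is the ketone carbon bearing O2, C4 carries a methyl group, C8 is a methylene carbon, and C7 and C6 are joined by the ring double bond. In both reactions C4-C9 and C8-C9 break, and no new bond forms. C9 leaves with O2 as carbon monoxide. C4-C7 rises to a double bond, C6-C8 rises to a double bond, C9-O2 rises to a triple bond, and C7-C6 drops to a single bond. The one change lies on C6: the chloro member carries a chlorine atom there, the formyl member a formyl group. C6 belongs to neither broken bond; it stands next to C8, an atom that loses its bond to C9. The products of each member are carbon monoxide and an open-chain diene, which keeps the group on C6 and the methyl group on C4.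

The barriers are given in electronic energy, in the gas phase; two barriers that lie 1.0 kcal/mol or less apart count as too close to call; for either member a barrier is the height above the reactant at its lowest located minimum; one set of geometries, from B3LYP-D3(BJ)/def2-SVP, serves both levels. The chloro member comes to a barrier of 52.0 kcal/mol at M06-2X/def2-TZVP, the formyl member to one of 50.3 kcal/mol; the gap is 1.7 kcal/mol, and the lower barrier is the formyl member's. At ωB97M-V/def2-TZVP, the chloro member has a barrier of 54.3 kcal/mol and the formyl member one of 52.9 kcal/mol; the gap is 1.4 kcal/mol, and the lower barrier is the formyl member's. Set against M06-2X/def2-TZVP, ωB97M-V/def2-TZVP moves the chloro member's barrier by +2.3 kcal/mol and the formyl member's by +2.6 kcal/mol; the gap between the two, counted as the formyl member's barrier less the chloro member's, changes from -1.7 kcal/mol to -1.4 kcal/mol, by 0.3 kcal/mol. Taking the counted pairs of the class together, 320 pairs of 264 reactions, the same change of level moves a barrier by 2.4 kcal/mol in the median and a pair's gap by 0.2 kcal/mol, sizes without sign; eight of ten gaps move by 0.4 kcal/mol or less; of the 144 pairs whose gap is called at M06-2X/def2-TZVP, the order at ωB97M-V/def2-TZVP is the same in 123, the reverse in none and too close to call in 21; this pair is among those counted. If a further pair of this class is in question, the gap at M06-2X/def2-TZVP carries over to ωB97M-V/def2-TZVP as it is, within 0.4 kcal/mol in eight cases of ten; the barriers themselves move at least twice as far: 2.4 kcal/mol in the median against 0.2 kcal/mol; the 0.4 kcal/mol comes from the spread of the gaps' moves and says nothing of the error of either level. Here the gap moves by 0.3 kcal/mol, which is within the allowance of 0.4 kcal/mol; the order of the two holds, with the formyl member the lower at M06-2X/def2-TZVP as at ωB97M-V/def2-TZVP.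

How often such an estimate holds was counted on some computed cases of the class; for further cases it may hold less often.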